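`N/[C:6]([C:9](O)=[O:7])=[CH:3]\O`

Which bonds have to be made and broken between C3, C6, C9 and O7 in `N/[C:6]([C:9](O)=[O:7])=[CH:3]\O>>N[C:6]1=[C:9](O)[O:7][CH:3]1O`? Sorted by what happens to the bonds, this step stands with steps that start from one molecule, from a public data set, recomputed alike, in which likewise a carbon-oxygen bond forms, a carbon-carbon single bond becomes a double bond, a carbon-carbon double bond becomes a single bond and a carbon-oxygen double bond becomes a single bond. The sorting looks at the changing bonds and at which of them share an atom, at nothing beyond in the molecule; the members hold up to 9 non-hydrogen atoms. What are you looking at on the left? It is one open-chain molecule with three carbons in a row, C3, C6 and C9, and a double bond from C3 to C6. C3 carries one hydrogen and a hydroxyl group. C6 carries an amino group, drawn on the same side of that double bond as the hydroxyl group on C3. C9 is a carboxylic acid carbon: it has a hydroxyl group of its own and a double bond to O7. Which two atoms get joined? They are O7 and C3, the two ends of the chain O7, C9, C6, C3. C3-O7 forms, and that is the one new bond. Nothing breaks outright, and the other three bonds change order: C6-C3 drops to a single bond, C9-C6 rises to a double bond, and C9-O7 drops to a single bond. At the saddle point the reacting atoms form a ring of four atoms. What do you get on the right? The product is a four-membered ring containing one oxygen, O7, with a ring double bond from C6 to C9. C3 now bears O7 as well as its hydroxyl group and hydrogen, and C9 bears O7 as well as its hydroxyl group. The geometries come from B3LYP-D3(BJ)/def2-SVP; the barriers, electronic energies in the gas phase, count from the minimum at the reactant end of the path. Between B3LYP-D3(BJ)/def2-SVP and ωB97M-V/def2-TZVP this step's barrier moves by -3.2 kcal/mol: from 55.2 kcal/mol to 52.0 kcal/mol. Eight of ten of the 123 steps of its class computed alike show a move between -4.3 kcal/mol and -0.6 kcal/mol, with a median of -2.1 kcal/mol: this step lies inside that span. The class's median move, -2.1 kcal/mol, is smaller than the allowance, so it is the allowance that counts; for a next step of this class computed alike, add the class's median to its barrier at B3LYP-D3(BJ)/def2-SVP and allow 2.2 kcal/mol either way for the barrier at ωB97M-V/def2-TZVP: it held in eight of ten or more of these steps. If nothing is added, this step's barrier at B3LYP-D3(BJ)/def2-SVP is 3.2 kcal/mol off the one at ωB97M-V/def2-TZVP; the sum with the median, 53.1 kcal/mol, is 1.1 kcal/mol off, within the allowance. The 123 steps counted include this step.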